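On seeing `CO[c:1]1[cH:4][cH:5]o[cH:3]1.C/[N:8]=[CH:6]/c1ccncc1>>CO[C:1]1=[CH:4][C@@H:5]2O[C@H:3]1[C@@H:6](c1ccncc1)[N:8]2C`, the forecaster thought of the five-membered ring as the four-carbon part and of the carbon-nitrogen double bond as the two-atom part.

As drawn, from left to right, this step is a hetero-Diels-Alder reaction of a diene with a heterodienophile.

Partner A is `CO[c:1]1[cH:4][cH:5]o[cH:3]1`, which bears C1, C3, C4 and C5, and partner B is `C/[N:8]=[CH:6]/c1ccncc1`, which bears C6 and N8.

In partner A the ring holds five atoms: the oxygen, C3, C1, C4 and C5. The methoxy group sits on C1, which is joined to C3 and C4. In partner B a pyridine ring sits on C6 and a methyl group sits on N8. Two bonds form as drawn, C3-C6 and C5-N8, so the two ends of the double bond are tied to C3 and C5. In the drawn product C6-N8 has dropped to a single bond, C3-C1 and C4-C5 have each dropped to a single bond, and C1-C4 has risen to a double bond. The ring oxygen stays bonded to C3 and C5 and ends up as a bridge.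

The forecaster reasoned that this ring would be a reluctant partner because it would have to give up the stabilization of its ring. The forecaster argued that a neutral carbon-nitrogen double bond would be a weak partner without an acid on the nitrogen. The forecaster judged that the methoxy group and the pyridine ring would help only moderately, and it guessed a figure for the climb above the separated molecules.

The lengths were to come from the substituents. The forecaster reasoned that the lone pair of the methoxy oxygen would push electron density into C3. It reasoned that this would make C3 the most nucleophilic end of the ring. The pyridine ring should make C6 still more electrophilic, and those two ends should pair well. The forecaster concluded that C3-C6 should be well advanced at the transition state, while C5-N8 should lag behind. The forecaster pictured that lag because C5 would be the less nucleophilic end and N8 would itself be a donor atom. It guessed a length for each forming bond, with C5-N8 the longer of the two. The forecaster judged that the unevenness would be moderate and that the transition state would be central.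

Now to the calculation. It locates an exo transition state, with the reacting atoms in a ring of six atoms, and this saddle point carries a single imaginary frequency of 539i cm-1. The path runs in one stage.

The optimised structure has C3-C6 at 2.10 Å at the transition state. The forecast of 2.12 Å for C3-C6 turned out 0.02 Å too long, which counts as a hit.

That structure also has C5-N8 at 1.95 Å. The forecast of 2.55 Å for C5-N8 turned out 0.60 Å too long.

For comparison, the path ends with C3-C6 at 1.58 Å at the product end of the path and C5-N8 at 1.49 Å.

Bond orders come next, and by bond order is meant the Wiberg bond order in the IAO basis, by charge the IAO charge, at B3LYP-D3(BJ)/def2-SVP. The two forming bonds show a bond order of 0.45 for C3-C6 at the transition state and a bond order of 0.48 for C5-N8. Around the ring of partner A the calculation has a bond order of 1.47 for C1-C4, a bond order of 1.21 for C3-C1 and a bond order of 1.23 for C4-C5. The double bond of partner B stands at a bond order of 1.37 for C6-N8. C3-C6 has covered 49% of the way to its product bond order, and C5-N8 has covered 51% of the way to its product bond order. The two forming bonds have made 50% of their change in bond order on average. C3-C6 makes up 47% of the stretching of the two forming bonds in the imaginary mode, and C5-N8 makes up 53% of the stretching of the two forming bonds in the imaginary mode. C5-N8 and C3-C6 are about equally far along at the transition state. As to its place along the path, the blind forecast that the transition state would be central holds: the transition state is central.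

Now the energies. The setting, unless another is named: electronic energy with zero-point energy, ωB97M-V/def2-TZVP//B3LYP-D3(BJ)/def2-SVP, the gas phase, with a barrier measured from the separated molecules.

The frontier orbitals come up here: the gap from the HOMO of partner A to the LUMO of partner B at B3LYP-D3(BJ)/def2-SVP, 3.9 eV, is smaller than the gap from the HOMO of partner B to the LUMO of partner A at B3LYP-D3(BJ)/def2-SVP, 7.3 eV. Charge moves between the two molecules as well: partner A has given up 0.19 e of charge at the transition state, and partner B has taken up 0.19 e of charge at the transition state.

Bending both molecules into shape has its price, and the contact between them pays part of it back. The 26.9 kcal/mol of electronic energy to distort partner A, the 16.3 kcal/mol of electronic energy to distort partner B and the electronic interaction energy of -22.1 kcal/mol between them add up to the barrier of 21.1 kcal/mol in electronic energy above the separated molecules at B3LYP-D3(BJ)/def2-SVP in the gas phase.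

A continuum around the molecules is the next thing to try. The barrier, counted from the separated molecules, moves by 0.2 kcal/mol on the way from the gas phase into the SMD (solvation model based on density) continuum model of acetonitrile, at B3LYP-D3(BJ)/def2-SVP, in electronic energy: the two values count as about the same. For the other medium, the barrier, counted from the separated molecules, moves by 0.2 kcal/mol on the way from the gas phase into the SMD (solvation model based on density) continuum model of toluene, at B3LYP-D3(BJ)/def2-SVP, in electronic energy: the two values count as about the same.

Across the whole step the calculation has a -4.2 kcal/mol reaction energy in electronic energy with zero-point energy between the separate, relaxed molecules of the two sides at ωB97M-V/def2-TZVP//B3LYP-D3(BJ)/def2-SVP in the gas phase.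

Last comes the height of the climb itself. The barrier in electronic energy with zero-point energy above the separated molecules in the gas phase, always with the saddle point and the minima on both sides as optimised at B3LYP-D3(BJ)/def2-SVP, comes to 22.3 kcal/mol at B3LYP-D3(BJ)/def2-SVP, 21.5 kcal/mol at M06-2X/6-31G(d), 21.3 kcal/mol at PBE0-D3(BJ)/def2-TZVP, 25.1 kcal/mol at ωB97X-D/6-311+G(d,p) and 24.5 kcal/mol at ωB97M-V/def2-TZVP. The blind forecast of 23.0 kcal/mol for the barrier in electronic energy with zero-point energy above the separated molecules at ωB97M-V/def2-TZVP//B3LYP-D3(BJ)/def2-SVP in the gas phase turned out 1.5 kcal/mol too low, which counts as a hit.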